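I start with the drawing: `C1C[N+:9]([O-:3])=[CH:2]C1.C[C:8]#[C:4]c1ccoc1>>C[C:8]1=[C:4](c2ccoc2)[C@H:2]2CCC[N:9]2[O:3]1`. C2 carries one hydrogen and sits in a five-membered ring with N9. N9 bears O3 and a formal plus charge, and O3 bears a formal minus charge. C4 carries the furan ring, C8 carries the methyl group, and a triple bond joins those two carbons. C2-C4 must form. O3-C8 must form. C2-N9 drops to a single bond, and C4-C8 drops to a double bond. The new ring holds O3, N9, C2, C4 and C8.

As drawn, from left to right, this step is a 1,3-dipolar cycloaddition of a nitrone to an alkyne.

Now the forecaster's reading of the climb. The forecaster judged the cyclic nitrone an open, reactive partner. It reasoned that the methyl group should push the barrier up a little. The furan ring was thought to ease developing charge or radical character at C4. The forecaster concluded that the barrier should sit above that of a terminal or electron-poor alkyne.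

Then the energy of the whole step. The forecaster reasoned that two pi bonds would be traded for two sigma bonds. It expected a cost from fusing two five-membered rings at C2 and N9. That cost should still leave the step strongly downhill.

I need a firm reference now. The setting, unless another is named: electronic energy, ωB97M-V/def2-TZVP//B3LYP-D3(BJ)/def2-SVP, the gas phase, with a barrier measured from the separated molecules.

How high is the climb? The calculation gives a 13.2 kcal/mol barrier in electronic energy above the separated molecules at ωB97M-V/def2-TZVP//B3LYP-D3(BJ)/def2-SVP in the gas phase. As to that climb, the blind forecast of 18.0 kcal/mol for the barrier in electronic energy above the separated molecules at ωB97M-V/def2-TZVP//B3LYP-D3(BJ)/def2-SVP in the gas phase was 4.8 kcal/mol too high.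

Next I keep the structures and change the method. One set of structures, the saddle point and the minima on both sides as optimised at B3LYP-D3(BJ)/def2-SVP, gives a barrier in electronic energy above the separated molecules in the gas phase of 9.3 kcal/mol at B3LYP-D3(BJ)/def2-SVP, 11.2 kcal/mol at M06-2X/6-31G(d), 15.3 kcal/mol at M06-2X/def2-TZVP and 13.2 kcal/mol at ωB97M-V/def2-TZVP.

I compare two of these with the method that made the geometries. Set against B3LYP-D3(BJ)/def2-SVP, M06-2X/6-31G(d)//B3LYP-D3(BJ)/def2-SVP raises the barrier, counted from the separated molecules, by 1.9 kcal/mol; both barriers are in electronic energy in the gas phase. Set against B3LYP-D3(BJ)/def2-SVP, M06-2X/def2-TZVP//B3LYP-D3(BJ)/def2-SVP raises the barrier, counted from the separated molecules, by 6.0 kcal/mol; both barriers are in electronic energy in the gas phase.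

Where does the step lead? The path ends with a reaction energy that comes to -39.3 kcal/mol in electronic energy between the minima at the two ends of the path at B3LYP-D3(BJ)/def2-SVP in the gas phase. The calculation also reaches a reaction energy that comes to -42.7 kcal/mol in electronic energy between the minima at the two ends of the path at ωB97M-V/def2-TZVP//B3LYP-D3(BJ)/def2-SVP in the gas phase. The separated species show a reaction energy that comes to -50.5 kcal/mol in electronic energy between the separate, relaxed molecules of the two sides at ωB97M-V/def2-TZVP//B3LYP-D3(BJ)/def2-SVP in the gas phase. The blind forecast of -37.0 kcal/mol for the reaction energy in electronic energy between the separate, relaxed molecules of the two sides at ωB97M-V/def2-TZVP//B3LYP-D3(BJ)/def2-SVP in the gas phase was 13.5 kcal/mol too high.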